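`C[C@H:3]1[CH:5]=[C:6](c2ccc([N+](=O)[O-])cc2)[CH2:2][S:1]1(=O)=O>>C/[CH:3]=[CH:5]\[C:6](c1ccc([N+](=O)[O-])cc1)=[CH2:2].O=[S:1]=O`

`C[C@H:3]1[CH:5]=[C:6](F)[CH2:2][S:1]1(=O)=O>>C/[CH:3]=[CH:5]\[C:6](F)=[CH2:2].O=[S:1]=O`

As drawn, from left to right, either reaction is a cheletropic loss of sulfur dioxide from a 3-sulfolene to a diene.

The single change between the two structures is the group on C6: a 4-nitrophenyl group in the 4-nitrophenyl member and a fluorine atom in the fluoro member. Each reactant is a cyclic sulfone, a five-membered ring of four carbon atoms and one sulfur atom, and the sulfur atom carries two oxygen atoms. Around the ring, S1 is bonded to C2, a methylene carbon, and to C3, a stereocentre bearing a methyl group and one hydrogen atom. C3 is bonded to C5, C5 is joined to C6 by the ring's double bond, and C6 is bonded to C2.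

In both members, C3-S1 and C2-S1 break, and S1 departs with its two oxygen atoms as sulfur dioxide. No bond forms between atoms that are apart in the reactant. C3-C5 rises to a double bond, C6-C2 rises to a double bond, and C5-C6 drops to a single bond. The varied group is attached to C6, an end of both C6-C2 and C5-C6, and C6 is next to C2, one of the two carbon atoms that lose a bond to S1. The second product of each member is an open-chain diene along C3, C5, C6 and C2, with the methyl group on C3, a methylene end at C2 and the varied group on C6.

The numbers compared are electronic energies in the gas phase; for either member a barrier is the height above the reactant at its lowest located minimum; the energies at both levels rest on the geometries optimised at B3LYP-D3(BJ)/def2-SVP; no lower barrier is named where the two lie within 1.0 kcal/mol.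

The barriers at B3LYP-D3(BJ)/def2-SVP are 24.1 kcal/mol for the 4-nitrophenyl member and 21.6 kcal/mol for the fluoro member, a gap of 2.5 kcal/mol with the fluoro member as the lower.

The 4-nitrophenyl member's barrier stands at 37.9 kcal/mol and the fluoro member's at 36.2 kcal/mol at ωB97M-V/def2-TZVP; the gap is 1.7 kcal/mol, and the lower barrier is the fluoro member's.

Between B3LYP-D3(BJ)/def2-SVP and ωB97M-V/def2-TZVP the two barriers move by +13.8 kcal/mol (the 4-nitrophenyl member) and +14.6 kcal/mol (the fluoro member); the gap between the two, counted as the fluoro member's barrier less the 4-nitrophenyl member's, changes from -2.5 kcal/mol to -1.7 kcal/mol, by 0.8 kcal/mol.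

With 397 pairs of 293 reactions of this class counted, a gap moves by 0.6 kcal/mol in the median where a barrier moves by 13.9 kcal/mol (sizes alone), and by 1.1 kcal/mol or less in eight pairs of ten; where the gap is called at B3LYP-D3(BJ)/def2-SVP, in 225 pairs, the order holds at ωB97M-V/def2-TZVP in 188, turns in none and is too close to call in 37; the count holds this pair too.

If a further pair of this class is in question, the estimate of the gap at ωB97M-V/def2-TZVP is the gap at B3LYP-D3(BJ)/def2-SVP, to within 1.1 kcal/mol in eight cases of ten; a single barrier is another matter: its median move, 13.9 kcal/mol, is at least twice the gap's, 0.6 kcal/mol; these numbers are on the change of level alone, not on how true either level is.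

Here the gap moves by 0.8 kcal/mol and so lies within the 1.1 kcal/mol that eight of ten keep; and the order stands: the lower barrier is the fluoro member's at B3LYP-D3(BJ)/def2-SVP and at ωB97M-V/def2-TZVP.

How often such an estimate holds was counted on some computed cases of the class; for further cases it may hold less often.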